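In `COC(=O)[c:2]1o[cH:9][cH:6][cH:4]1.COCC[CH:7]=[O:8]>>COCC[C@@H:7]1[C@:2]2(C(=O)OC)O[C@@H:9]([CH:6]=[CH:4]2)[O:8]1` two bonds have to be made, C2-C7 and C9-O8. C2 carries the ester group, and C9 is the other carbon bonded to the oxygen of the five-membered ring. C7 and O8 are the two ends of the aldehyde group in the second molecule. None of the drawn bonds has to break outright; what changes is their order. C7-O8 drops to a single bond. C2-C4 drops to a single bond, C6-C9 drops to a single bond, and C4-C6 rises to a double bond. The ring oxygen stays bonded to C2 and C9 and ends up as a bridge between them in the product.

As drawn, from left to right, this step is a hetero-Diels-Alder reaction of a diene with a heterodienophile.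

On which structures do the energies of this step stand? The saddle point and the minima on both sides were optimised at B3LYP-D3(BJ)/def2-SVP in gas phase. Every other level named here is a single-point calculation on those same structures. At the saddle point the reacting atoms C2, C4, C6, C9, O8 and C7 form a ring of six atoms, and its shape is exo.

How high is the barrier at the level that found these structures? Unless something else is named, an energy here is an electronic energy at B3LYP-D3(BJ)/def2-SVP in the gas phase and a barrier is counted from the separated molecules. For this step the calculation gives a 25.0 kcal/mol barrier in electronic energy above the separated molecules at B3LYP-D3(BJ)/def2-SVP in the gas phase.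

What do the other levels give for the same saddle point? Taking the names one at a time, the first of them yields a 35.4 kcal/mol barrier in electronic energy above the separated molecules at B3LYP/6-31G(d)//B3LYP-D3(BJ)/def2-SVP in the gas phase. The same basis set with the dispersion-corrected form of that functional comes to a 24.8 kcal/mol barrier in electronic energy above the separated molecules at B3LYP-D3(BJ)/6-31G(d)//B3LYP-D3(BJ)/def2-SVP in the gas phase. A level with another functional and another basis set carries a 31.2 kcal/mol barrier in electronic energy above the separated molecules at ωB97X-D/def2-TZVP//B3LYP-D3(BJ)/def2-SVP in the gas phase.

And the energy of the reaction itself, from the two starting molecules to the bicyclic product? The level of the optimisation assigns the step an 8.2 kcal/mol reaction energy in electronic energy between the separate, relaxed molecules of the two sides at B3LYP-D3(BJ)/def2-SVP in the gas phase. Taken in the same order, the next entry is an 18.2 kcal/mol reaction energy in electronic energy between the separate, relaxed molecules of the two sides at B3LYP/6-31G(d)//B3LYP-D3(BJ)/def2-SVP in the gas phase. Then comes a 7.4 kcal/mol reaction energy in electronic energy between the separate, relaxed molecules of the two sides at B3LYP-D3(BJ)/6-31G(d)//B3LYP-D3(BJ)/def2-SVP in the gas phase. The series closes with a 9.9 kcal/mol reaction energy in electronic energy between the separate, relaxed molecules of the two sides at ωB97X-D/def2-TZVP//B3LYP-D3(BJ)/def2-SVP in the gas phase.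

How far does each barrier stand from the value at the level of the optimisation? For the first of the other levels, going from B3LYP-D3(BJ)/def2-SVP to B3LYP/6-31G(d)//B3LYP-D3(BJ)/def2-SVP, in electronic energy in the gas phase, raises the barrier, counted from the separated molecules, by 10.4 kcal/mol. For the second, going from B3LYP-D3(BJ)/def2-SVP to B3LYP-D3(BJ)/6-31G(d)//B3LYP-D3(BJ)/def2-SVP, in electronic energy in the gas phase, moves the barrier, counted from the separated molecules, by 0.2 kcal/mol: the two values count as about the same. For the third, going from B3LYP-D3(BJ)/def2-SVP to ωB97X-D/def2-TZVP//B3LYP-D3(BJ)/def2-SVP, in electronic energy in the gas phase, raises the barrier, counted from the separated molecules, by 6.2 kcal/mol.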